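`CN[CH:8]=[O:5].C[CH:6](C)[NH:2]O`

The bonds to make and break lie among N2, C6, O5 and C8: `CN[CH:8]=[O:5].C[CH:6](C)[NH:2]O>>CN[CH:8]([O:5][CH:6](C)C)[NH:2]O`. The steps of one class all share one pattern of changing bonds between the same elements; in this step a carbon-nitrogen bond forms, a carbon-oxygen bond forms, a carbon-nitrogen bond breaks and a carbon-oxygen double bond becomes a single bond; the members are steps that start from two molecules, taken from a public data set and computed anew. Membership goes by the changing bonds and by which of them share an atom, not by what else the molecules bear; the largest member has 10 non-hydrogen atoms. One molecule is a formamide: C8 is the carbonyl carbon, double-bonded to O5, and it bears one hydrogen and a nitrogen that carries a methyl group and a hydrogen. The other molecule is a hydroxylamine: N2 bears one hydrogen, a hydroxyl group and C6, and C6 is the isopropyl carbon, with two methyl groups and one hydrogen of its own. Neither molecule carries a formal charge. N2-C8 forms, joining the hydroxylamine nitrogen to the carbonyl carbon. C6-N2 breaks, which takes the isopropyl group off that nitrogen. C6-O5 forms, which puts the isopropyl group on the carbonyl oxygen. C8-O5 drops to a single bond. At the saddle point N2, C8, O5 and C6 make up a ring of four atoms. The product is one molecule with an isopropyl ether oxygen at O5: C8 now bears a hydrogen, the methylamino nitrogen, O5 and N2, each by a single bond, while N2 bears C8, a hydrogen and the hydroxyl group. The two barriers are taken from the separated molecules; one level serves throughout, B3LYP-D3(BJ)/def2-SVP, for geometries and harmonic frequencies too; free energies are for ideal gases at 1 atm each, 298.15 K; in this class two molecules meet at the saddle point. Three terms lead from the electronic barrier to the free energy of activation: zero-point energy, thermal enthalpy, and minus the temperature times the entropy, each as a change. This step's barrier goes from 64.5 kcal/mol in electronic energy to 76.8 kcal/mol in free energy: by +12.3 kcal/mol. Two molecules become one unit at the saddle point, so free motion turns into vibration: the entropy term alone comes to +12.6 kcal/mol. Four in five of 120 counted steps of the class show a correction from +11.8 kcal/mol to +15.4 kcal/mol, median +14.0 kcal/mol; this step's correction lies inside that range. An estimate for a further step of the class: its electronic barrier and 14.0 kcal/mol on top, give or take 2.2 kcal/mol; at least four counted steps in five bear that out. Checked on this step itself: 78.5 kcal/mol from the rule, 76.8 kcal/mol from the calculation, a distance of 1.7 kcal/mol, inside the margin.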